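`O=C[C:1]1([C:5](=[O:2])[N-:9][Cl:8])CC1`

A: Start with the groups. C1 carries an aldehyde group and the carbonyl carbon C5, and C5 bears O2 and the negatively charged N9, which holds Cl8. The ring in this molecule has three carbons.

B: And the change as drawn?

A: It runs `O=C[C:1]1([C:5](=[O:2])[N-:9][Cl:8])CC1>>O=C[C:1]1([N:9]=[C:5]=[O:2])CC1.[Cl-:8]`. C1-N9 forms, and C1-C5 and N9-Cl8 break.

A: As drawn, from left to right, this step is a Hofmann rearrangement of an N-haloamide anion to an isocyanate and a halide ion.

B: So how high is the barrier at this one saddle point? Which kind of energy does the number belong to, and from which starting point is it counted?

A: Take the convention first. Energies are given in electronic energy at ωB97M-V/def2-TZVP//B3LYP-D3(BJ)/ma-def2-SVP (with p functions on hydrogen) in a conductor-like polarizable continuum model of water and a barrier is counted from the reactant at its lowest located minimum, unless something else is named; the geometries were optimised in that medium too. The bare electronic energy then gives a barrier of 24.9 kcal/mol at ωB97M-V/def2-TZVP//B3LYP-D3(BJ)/ma-def2-SVP (with p functions on hydrogen) in a conductor-like polarizable continuum model of water, in electronic energy, above the reactant at its lowest located minimum.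

B: What does zero-point energy make of that?

A: With it the calculation has a barrier of 23.1 kcal/mol at ωB97M-V/def2-TZVP//B3LYP-D3(BJ)/ma-def2-SVP (with p functions on hydrogen) in a conductor-like polarizable continuum model of water, in electronic energy with zero-point energy, above the reactant at its lowest located minimum.

B: And enthalpy?

A: Enthalpy comes to a barrier of 23.4 kcal/mol at ωB97M-V/def2-TZVP//B3LYP-D3(BJ)/ma-def2-SVP (with p functions on hydrogen) in a conductor-like polarizable continuum model of water, in enthalpy, above the reactant at its lowest located minimum.

B: Before we go on, what exactly is the free energy of activation?

A: It is the difference between the transition state and the reactant at a chosen standard state, the quantity that enters the rate constant in transition state theory. Counted with harmonic vibrations, the calculation arrives at a barrier of 22.9 kcal/mol at ωB97M-V/def2-TZVP//B3LYP-D3(BJ)/ma-def2-SVP (with p functions on hydrogen) in a conductor-like polarizable continuum model of water, in free energy (harmonic, 1 atm), above the reactant at its lowest located minimum.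

B: And the treatment of low modes?

A: Low modes after Grimme bring a barrier of 22.6 kcal/mol at ωB97M-V/def2-TZVP//B3LYP-D3(BJ)/ma-def2-SVP (with p functions on hydrogen) in a conductor-like polarizable continuum model of water, in free energy (low modes after Grimme, 1 atm), above the reactant at its lowest located minimum.

B: The standard state remains.

A: Changing it gives the harmonic treatment a barrier of 22.9 kcal/mol at ωB97M-V/def2-TZVP//B3LYP-D3(BJ)/ma-def2-SVP (with p functions on hydrogen) in a conductor-like polarizable continuum model of water, in free energy (harmonic, 1 M), above the reactant at its lowest located minimum. The low-mode treatment there stands at a barrier of 22.6 kcal/mol at ωB97M-V/def2-TZVP//B3LYP-D3(BJ)/ma-def2-SVP (with p functions on hydrogen) in a conductor-like polarizable continuum model of water, in free energy (low modes after Grimme, 1 M), above the reactant at its lowest located minimum.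

B: Is there a second starting point for the count?

A: The path supplies one, with a barrier of 24.2 kcal/mol at ωB97M-V/def2-TZVP//B3LYP-D3(BJ)/ma-def2-SVP (with p functions on hydrogen) in a conductor-like polarizable continuum model of water, in electronic energy, above the minimum at the reactant end of the path.

B: Where does the step lead?

A: The step shows a reaction energy of -42.5 kcal/mol at B3LYP-D3(BJ)/ma-def2-SVP (with p functions on hydrogen) in a conductor-like polarizable continuum model of water, in electronic energy, between the minima at the two ends of the path. The path ends with a reaction energy of -34.0 kcal/mol at ωB97M-V/def2-TZVP//B3LYP-D3(BJ)/ma-def2-SVP (with p functions on hydrogen) in a conductor-like polarizable continuum model of water, in electronic energy, between the minima at the two ends of the path.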